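`C/[N:3]=[N+:2](\C)[N-:4]C(=O)C(F)(F)F.C[CH:5]=[CH2:9]`

The ring of atoms in which the bonds change has five members at the saddle point, N3, N2, N4, C5 and C9, and the transition state is endo. The reaction as drawn is `C/[N:3]=[N+:2](\C)[N-:4]C(=O)C(F)(F)F.C[CH:5]=[CH2:9]>>C[N:3]1[N:2](C)[N:4](C(=O)C(F)(F)F)[C@@H:5](C)[CH2:9]1`. The step drawn here, read from left to right, is a 1,3-dipolar cycloaddition of an azimine to an alkene. In the azimine, N2 stands at the centre of a chain of three nitrogen atoms and carries a methyl group and the formal positive charge. N3 carries the second methyl group and a double bond to N2, and N4 carries the formal negative charge and a trifluoroacetyl group. The alkene is propene: C5 bears a methyl group and one hydrogen, and C9 is the methylene end. Two bonds form, N3-C9 and N4-C5, joining each end of the nitrogen chain to one alkene carbon. N3-N2 drops to a single bond, and C9-C5 drops to a single bond. The new ring of the product bears no formal charges; N3 now bears C9, N4 now bears C5, and C5 is a stereocentre. One level throughout, B3LYP-D3(BJ)/def2-SVP, gas phase, geometries and harmonic frequencies included; in this class two molecules meet at the saddle point; each barrier is taken from the separated molecules. Zero-point energy is what a molecule's vibrations keep at absolute zero; a barrier takes in its change from starting point to saddle point. For this step the calculation gives 5.0 kcal/mol in electronic energy and 6.6 kcal/mol with zero-point energy: its correction is +1.6 kcal/mol. 198 of this class's steps give a median correction of +1.6 kcal/mol; their middle four fifths span +1.2 kcal/mol to +2.0 kcal/mol; the step told here lies inside that range. For a further step of the class: its electronic barrier plus 1.6 kcal/mol, margin 0.4 kcal/mol: enough in at least four of five counted steps. On this step the rule predicts 6.6 kcal/mol, the calculation finds 6.6 kcal/mol, 0.0 kcal/mol away, inside the margin. On the same geometries the more reliable ωB97M-V/def2-TZVP gives this step an electronic barrier of 12.1 kcal/mol.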